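`CC(C)[CH:9]=[C:1]=O.O=[C:5]=[CH:7]Br`

Which bonds have to be made and which broken here: does C9 pair with C5, and C1 with C7? Read the reaction: `CC(C)[CH:9]=[C:1]=O.O=[C:5]=[CH:7]Br>>CC(C)[C@H:9]1[C:1](=O)[C@H:7](Br)[C:5]1=O`. The step drawn here, read from left to right, is a [2+2] cycloaddition of two ketenes to a cyclobutane-1,3-dione.

What are the molecules on the left? One ketene is `CC(C)[CH:9]=[C:1]=O`: C1 carries the oxygen and is double-bonded to C9, and C9 bears a hydrogen and an isopropyl group. The other ketene is `O=[C:5]=[CH:7]Br`: C5 carries the oxygen and is double-bonded to C7, and C7 bears a hydrogen and a bromine atom. And on the right? The one product is `CC(C)[C@H:9]1[C:1](=O)[C@H:7](Br)[C:5]1=O`, which contains a four-membered ring of carbon atoms. Which bonds are new? C9-C5 forms and C1-C7 forms, each joining a carbon of one ketene to a carbon of the other, and the ring runs C9, C1, C7, C5. Which bonds are gone? You will find no pair of atoms that loses its connection: C9-C1 drops to a single bond, and C7-C5 drops to a single bond. What do you see at the reacting atoms now? C1 and C5 are the carbonyl carbons of the ring, opposite each other, and C9 and C7 are each drawn as stereocentres with a defined configuration.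

Electronic energies in the gas phase are used throughout; the geometries come from B3LYP-D3(BJ)/def2-SVP and stay the same at both levels; reaction energies are differences between the separate, relaxed molecules of the two sides. From B3LYP/def2-SVP to B3LYP-D3(BJ)/def2-SVP this step's reaction energy goes from -26.9 kcal/mol to -33.0 kcal/mol: the reaction energy shifts by -6.1 kcal/mol. For this class (52 counted steps), the same change of level shifts the reaction energy by -7.3 kcal/mol in the median, by -7.9 kcal/mol to -5.2 kcal/mol in eight of ten; not among those counted, this step lies inside that span. With a further step of this class in hand, take 7.3 kcal/mol off its reaction energy at B3LYP/def2-SVP to estimate the one at B3LYP-D3(BJ)/def2-SVP, give or take 2.1 kcal/mol, as far as that span reaches from the median; that margin is on the change of level alone. For this step the rule yields -26.9 kcal/mol less 7.3 kcal/mol, that is -34.2 kcal/mol; the value computed at B3LYP-D3(BJ)/def2-SVP is -33.0 kcal/mol, 1.2 kcal/mol away, inside the margin.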